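A: In `Clc1cccc(-[c:9]2[n:7][n:1][n:5](-c3ccccc3)[n:8]2)c1>>Clc1cccc([C:9]#[N+:8][N-:5]c2ccccc2)c1.[N:7]#[N:1]` the bonds to break are C9-N7 and N5-N1, and none is drawn as forming between atoms that were apart.

B: What does the left side look like before anything happens?

A: The reactant carries a five-membered ring of one carbon and four nitrogens. N5 bears the phenyl group, C9 the chlorophenyl group. Both bonds to break lie in that ring, and they cut it into two fragments.

B: And what is drawn on the right?

A: N7 and N1 leave as `[N:7]#[N:1]`, with N1-N7 drawn as a triple bond. The other fragment is `Clc1cccc([C:9]#[N+:8][N-:5]c2ccccc2)c1`: C9-N8 is drawn as a triple bond there, N8 carries a formal positive charge and N5 a formal negative one.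

B: The step drawn here, read from left to right, is a loss of dinitrogen from a 2,5-disubstituted tetrazole to a nitrile imine. Where was the geometry found?

A: The saddle point and the minima on both sides were optimised at B3LYP-D3(BJ)/def2-SVP. Every other level in this comparison is a single point on those geometries.

B: Then two questions stay open. How high is the barrier at each level, and what does leaving the geometry's own level do to it?

A: For the energies, unless something else is named, an energy here is an electronic energy at B3LYP-D3(BJ)/def2-SVP in the gas phase, and a barrier is counted from the reactant at its lowest located minimum. Take the shifts ahead of the barriers.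

B: Which way does a change of basis set alone take it?

A: Going from B3LYP-D3(BJ)/def2-SVP to B3LYP-D3(BJ)/def2-TZVP//B3LYP-D3(BJ)/def2-SVP, in electronic energy in the gas phase, lowers the barrier, counted from the reactant at its lowest located minimum, by 3.6 kcal/mol.

B: And a different functional with that basis set?

A: Going from B3LYP-D3(BJ)/def2-SVP to M06-2X/def2-TZVP//B3LYP-D3(BJ)/def2-SVP, in electronic energy in the gas phase, raises the barrier, counted from the reactant at its lowest located minimum, by 7.0 kcal/mol.

B: Now a third functional, with the basis set of the geometry.

A: Going from B3LYP-D3(BJ)/def2-SVP to PBE0-D3(BJ)/def2-SVP//B3LYP-D3(BJ)/def2-SVP, in electronic energy in the gas phase, raises the barrier, counted from the reactant at its lowest located minimum, by 8.7 kcal/mol.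

B: The same third functional with the other basis set?

A: Going from B3LYP-D3(BJ)/def2-SVP to PBE0-D3(BJ)/def2-TZVP//B3LYP-D3(BJ)/def2-SVP, in electronic energy in the gas phase, raises the barrier, counted from the reactant at its lowest located minimum, by 6.3 kcal/mol.

B: And the remaining level, whose basis set is a different one again?

A: Going from B3LYP-D3(BJ)/def2-SVP to ωB97X-D/6-311+G(d,p)//B3LYP-D3(BJ)/def2-SVP, in electronic energy in the gas phase, raises the barrier, counted from the reactant at its lowest located minimum, by 8.1 kcal/mol.

B: What are the barriers themselves, in that order?

A: The barrier in electronic energy above the reactant at its lowest located minimum in the gas phase, always with the saddle point and the minima on both sides as optimised at B3LYP-D3(BJ)/def2-SVP, comes to 39.1 kcal/mol at B3LYP-D3(BJ)/def2-SVP, 35.5 kcal/mol at B3LYP-D3(BJ)/def2-TZVP, 46.1 kcal/mol at M06-2X/def2-TZVP, 47.8 kcal/mol at PBE0-D3(BJ)/def2-SVP, 45.4 kcal/mol at PBE0-D3(BJ)/def2-TZVP and 47.2 kcal/mol at ωB97X-D/6-311+G(d,p).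

B: Now the reaction energies, in the same order of levels. How far apart are the two sides at the geometry's own level?

A: The calculation finds a reaction energy of 22.2 kcal/mol in electronic energy between the separate, relaxed molecules of the two sides at B3LYP-D3(BJ)/def2-SVP in the gas phase.

B: And with the change of basis set?

A: That change gives a reaction energy of 15.0 kcal/mol in electronic energy between the separate, relaxed molecules of the two sides at B3LYP-D3(BJ)/def2-TZVP//B3LYP-D3(BJ)/def2-SVP in the gas phase.

B: The next level?

A: Next comes a reaction energy of 18.5 kcal/mol in electronic energy between the separate, relaxed molecules of the two sides at M06-2X/def2-TZVP//B3LYP-D3(BJ)/def2-SVP in the gas phase.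

B: The third functional, with both its basis sets?

A: First comes a reaction energy of 31.7 kcal/mol in electronic energy between the separate, relaxed molecules of the two sides at PBE0-D3(BJ)/def2-SVP//B3LYP-D3(BJ)/def2-SVP in the gas phase. Then comes a reaction energy of 26.7 kcal/mol in electronic energy between the separate, relaxed molecules of the two sides at PBE0-D3(BJ)/def2-TZVP//B3LYP-D3(BJ)/def2-SVP in the gas phase.

B: And the remaining level?

A: There the calculation has a reaction energy of 24.4 kcal/mol in electronic energy between the separate, relaxed molecules of the two sides at ωB97X-D/6-311+G(d,p)//B3LYP-D3(BJ)/def2-SVP in the gas phase.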